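The two alkenes of this pair share a cyclohexene ring and differ in one group on one ring carbon. In `FC(F)(F)[C:1]1=[CH:4]CCCC1` a trifluoromethyl group sits directly on the alkene carbon C1. In `N#CC[C:1]1=[CH:4]CCCC1` that same atom bears a cyanomethyl group, with a methylene carbon between the cyano group and C1. Both alkenes meet the parent nitrile ylide `C#[N+][CH2-]`, and the reaction of the first is drawn as `[CH:3]#[N+:9][CH2-:2].FC(F)(F)[C:1]1=[CH:4]CCCC1>>FC(F)(F)[C@@:1]12CCCC[C@@H:4]1[CH:3]=[N:9][CH2:2]2`. Two bonds form, C3-C4 and C2-C1, while C4-C1 drops to a single bond and C3-N9 drops from a triple to a double bond. The product carries a five-membered ring fused to the six-membered ring. The varied group therefore stands on an atom of a forming bond.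

The forecaster reasoned that the dipole would donate electron density into the empty orbital of the alkene. It expected the trifluoromethyl group to lower that orbital and to deplete the double bond from its place on C1. The acceptor of the cyanomethyl group should act only through its methylene spacer and be markedly weaker. The forecaster expected the trifluoromethyl member to have the lower barrier, and it guessed a figure for the gap.

The setting, unless another is named: electronic energy, ωB97M-V/def2-TZVP//B3LYP-D3(BJ)/def2-SVP, the gas phase, with a barrier measured from the separated molecules. The blind forecast that the trifluoromethyl member would have the lower barrier holds: the barrier in electronic energy above the separated molecules at ωB97M-V/def2-TZVP//B3LYP-D3(BJ)/def2-SVP in the gas phase for the cyanomethyl member, 12.0 kcal/mol, is higher than that for the trifluoromethyl member, 8.5 kcal/mol. Set side by side, the barrier in electronic energy above the separated molecules at ωB97M-V/def2-TZVP//B3LYP-D3(BJ)/def2-SVP in the gas phase of the cyanomethyl member lies 3.5 kcal/mol above that of the trifluoromethyl member. As for the size of that gap, the blind forecast of 2.0 kcal/mol for the gap by which the trifluoromethyl member would lie below the other, both barriers taken in electronic energy above the separated molecules at ωB97M-V/def2-TZVP//B3LYP-D3(BJ)/def2-SVP in the gas phase, came out 1.5 kcal/mol too small, which counts as a hit.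

Each transition state has two forming bonds to look at. The bond orders are of Wiberg's kind, in the IAO basis, at B3LYP-D3(BJ)/def2-SVP. The transition state is early in both members. The varied group stands on C1. The bond to ask about next is C2-C1. C2-C1 at the transition state of the trifluoromethyl member, 2.50 Å, is longer than that bond at the transition state of the cyanomethyl member, 2.42 Å. The other forming bond joins C3 to C4, the ring neighbour of C1. C3-C4 at the transition state of the cyanomethyl member, 2.39 Å, is longer than that bond at the transition state of the trifluoromethyl member, 2.33 Å.

Within each member the two forming bonds can be compared as well. C3-C4 at the transition state of the trifluoromethyl member, 2.33 Å, is shorter than C2-C1, 2.50 Å, while C3-C4 at the transition state of the cyanomethyl member, 2.39 Å, and C2-C1, 2.42 Å, are about the same. At the transition state of the cyanomethyl member, C3-C4 and C2-C1 are about equally far along. Across the pair, the two members are about the same in the share of its change in bond order that C3-C4 has made and the share of its change in bond order that C2-C1 has made, all at the transition state.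

The step ends at the bicyclic product. There the trifluoromethyl member shows a reaction energy for the trifluoromethyl member of -75.3 kcal/mol in electronic energy between the separate, relaxed molecules of the two sides at ωB97M-V/def2-TZVP//B3LYP-D3(BJ)/def2-SVP in the gas phase. The cyanomethyl member shows a reaction energy for the cyanomethyl member of -74.3 kcal/mol in electronic energy between the separate, relaxed molecules of the two sides at ωB97M-V/def2-TZVP//B3LYP-D3(BJ)/def2-SVP in the gas phase. For comparison, the barrier in electronic energy above the separated molecules at B3LYP-D3(BJ)/def2-SVP in the gas phase for the trifluoromethyl member, 5.5 kcal/mol, is lower than that for the cyanomethyl member, 8.8 kcal/mol.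

And the C2-C1 distance at the transition state: how does it go with the barrier in this pair?

In this pair the lower barrier in electronic energy above the separated molecules at ωB97M-V/def2-TZVP//B3LYP-D3(BJ)/def2-SVP in the gas phase goes with the longer C2-C1 distance at the transition state.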